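At the reactant end of the path, before any bond has started to change, two separate molecules are present: the sulfine `CC(C)/C=[S+]/[O-]` and the alkyne `CC#CCCC`. With its reacting atoms labelled, the whole step is `CC(C)/[CH:2]=[S+:7]/[O-:4].CCC[C:6]#[C:5]C>>CCC[C:6]1=[C:5](C)[O:4][S:7][C@@H:2]1C(C)C`. The step drawn here, read from left to right, is a 1,3-dipolar cycloaddition of a sulfine (a thiocarbonyl oxide) to an alkyne.

In the sulfine, C2 is a carbon that carries one hydrogen and an isopropyl group, and a double bond joins it to S7. S7 bears a formal positive charge and is joined by a single bond to O4, which bears a formal negative charge. The reacting part of this molecule is therefore a chain of three atoms, with S7 in the middle and C2 and O4 as its two ends. The isopropyl carbon attached to C2 carries two methyl groups and one hydrogen. In the alkyne, a triple bond joins C5 and C6, and neither of these carbons carries a hydrogen. C5 bears a methyl group. C6 bears a propyl group, attached through its methylene end.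

Two bonds form in this step. C2-C6 is a new bond that joins the isopropyl-bearing carbon of the sulfine to the propyl-bearing carbon of the alkyne. O4-C5 is a new bond that joins the oxygen of the sulfine to the methyl-bearing carbon of the alkyne. C5 and C6 are bonded to each other, and C2 and O4 are linked through S7, so a ring closes through C2, C6, C5, O4 and S7. At the saddle point these reacting atoms form a ring of five atoms.

Two bonds of the reactants change as well. C2-S7 drops to a single bond, and C6-C5 drops to a double bond, which stays within the ring of the product and still carries the propyl group on C6 and the methyl group on C5. S7-O4 is drawn as a single bond on both sides of the reaction, but the formal charges on S7 and O4 are gone in the drawn product. No atom leaves and no hydrogen moves. C2 ends up bonded to four different partners, namely hydrogen, the isopropyl group, S7 and C6, and the product is drawn with one configuration at this stereocentre.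

Energies are electronic, at B3LYP-D3(BJ)/def2-SVP in the gas phase, counted from the complex of the two partners; how far a bond has come means the share made of its change in Wiberg bond order between the path's two ends. This step's barrier is 20.1 kcal/mol and its reaction energy -53.4 kcal/mol. At the saddle point C2-C6 measures 2.22 Å (bond order 0.35) and O4-C5 measures 2.20 Å (bond order 0.27). 30%: so far, on the mean, the two forming bonds have come at the saddle point; over 405 steps of the class, computed alike, the median is 30%, and the middle eight tenths run from 28% to 31%: this step lies at that median. Cut in two at their median reaction energy, -57.5 kcal/mol, these steps stand so: the more downhill half has its saddle points at a median of 29%, the other half at 30%: within a point of each other: in this class the two halves do not part; this step is of the less downhill half. Beside two other classes computed alike, from the most downhill on, each with its median reaction energy and the median of how far the bonds have come at its saddle points: this step's class, 405 steps: -57.5 kcal/mol, 30%; a 1,3-dipolar cycloaddition of an azide to an alkene, 434 steps: -21.0 kcal/mol, 35%; a loss of dihydrogen from a five-membered ring (a 1,4-elimination across the ring), 128 steps: +10.1 kcal/mol, 47%. In this step's class the bonds have come within 2 points of the class's median in eight of ten or more of the steps: so much to allow for on a next step of the class. The def2-SVP basis is too small for the bonds of oxidised sulfur. With the geometries unchanged, a better level, ωB97M-V/def2-TZVP, gives this step a barrier of 27.0 kcal/mol and a reaction energy of -45.1 kcal/mol. At ωB97M-V/def2-TZVP the median reaction energy for this step's class would be about -50 kcal/mol in place of -57.5 kcal/mol.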